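The forecaster could see the two structures, the bonds that change, the level and the medium, while every number of the calculation stayed hidden. The reaction as drawn is `CC[C:6](=[O:2])[N:3](C)[SiH:5](C)C>>CC/[C:6]([O:2][SiH:5](C)C)=[N:3]\C`. The step drawn here, read from left to right, is a 1,3-shift of a silyl group from nitrogen to oxygen.

On the left, Si5 is bonded to N3 and carries one hydrogen and two methyl groups. N3 also bears a methyl group and is bonded to C6. C6 bears an ethyl group and is doubly bonded to O2, so the left side is an amide with silicon on its nitrogen. On the right, Si5 is bonded to O2, and C6 and N3 are joined by a double bond. Four bonds are therefore involved: Si5-O2 forms, Si5-N3 breaks, N3-C6 rises to a double bond and C6-O2 drops to a single bond.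

The forecaster pictured a tight transition state with Si5 partially bonded to both N3 and O2. It reasoned that silicon would tolerate such a hypervalent arrangement well. The forecaster expected the barrier to lie far beneath that of a corresponding proton or carbon shift. It also expected a definite cost, since the amide would have to be partly disrupted as C6-O2 lengthened. The tight ring through Si5, N3, C6 and O2 should add to that cost. For the geometry, the forecaster argued that both bonds at the reacting silicon would be stretched at the transition state. It reasoned that Si5-N3 would stand a little longer than Si5-O2 because oxygen should bind silicon more tightly. The forecaster expected the product to lie close in energy to the reactant. It concluded that this balance and a symmetric-looking geometry would place the transition state near the midpoint of the path, making it central.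

Turning to the calculation, the level is B3LYP-D3(BJ)/def2-TZVP//B3LYP-D3(BJ)/def2-SVP in the gas phase and the energies are given in electronic energy, unless something else is named; a barrier is counted from the reactant at its lowest located minimum. The climb across the saddle point comes out as a barrier of 16.8 kcal/mol in electronic energy above the reactant at its lowest located minimum at B3LYP-D3(BJ)/def2-TZVP//B3LYP-D3(BJ)/def2-SVP in the gas phase. The blind forecast of 25.0 kcal/mol for the barrier in electronic energy above the reactant at its lowest located minimum at B3LYP-D3(BJ)/def2-TZVP//B3LYP-D3(BJ)/def2-SVP in the gas phase came out 8.2 kcal/mol too high.

The saddle point itself has a single imaginary frequency of 180i cm-1. Of the stretching of the two forming and breaking bonds in the imaginary mode, Si5-O2 makes up 59%; of the stretching of the two forming and breaking bonds in the imaginary mode, Si5-N3 makes up 41%.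

The geometry can now be followed along the path, beginning with the breaking bond. It starts from an Si5-N3 distance of 1.81 Å at the reactant end of the path and reaches an Si5-N3 distance of 2.02 Å at the transition state. On that distance, the forecast of 2.05 Å for Si5-N3 came out 0.03 Å too long, which counts as a hit. The forming bond shows an Si5-O2 distance of 1.98 Å and ends with an Si5-O2 distance of 1.72 Å at the product end of the path. The blind forecast of 1.98 Å for Si5-O2 at the transition state came out exactly right, which counts as a hit.

Distances give one view of the saddle point, and the electronic structure gives another. Bond orders are Wiberg bond orders in the IAO basis and charges are IAO charges, at B3LYP-D3(BJ)/def2-SVP. The bonds being exchanged at silicon appear as Si5-O2 with a bond order of 0.42 at the transition state and Si5-N3 with a bond order of 0.47. Around the central carbon, the optimised structure has N3-C6 with a bond order of 1.52 and C6-O2 with a bond order of 1.32.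

The charges can be read atom by atom along the same stretch of path. The migrating atom has 1.05 e on Si5 at the reactant end of the path and 1.08 e on Si5 at the transition state. The atom it leaves has -0.44 e on N3 at the reactant end of the path and -0.36 e on N3 at the transition state. The atom that receives it has -0.49 e on O2 at the reactant end of the path and -0.53 e on O2 at the transition state.

How far has the exchange at silicon come at the saddle point? Si5-O2 stands at 55% of its change in bond order, and Si5-N3 stands at 42% of its change in bond order. The two forming and breaking bonds have made 48% of their change in bond order on average, with a synchronicity of 0.87 at the transition state. As to the look of the saddle point, the blind forecast that the transition state would be central holds: this is a central transition state.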